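`C[C@@:4]1(c2ccc(C(F)(F)F)cc2)[CH:8]=[CH:7][CH2:9][S:6]1(=O)=O`

A methyl group and a phenyl group carrying a trifluoromethyl group at its para position share C4, the ring carbon bonded to both S6 and C8: `C[C@@:4]1(c2ccc(C(F)(F)F)cc2)[CH:8]=[CH:7][CH2:9][S:6]1(=O)=O>>C/[C:4](c1ccc(C(F)(F)F)cc1)=[CH:8]/[CH:7]=[CH2:9].O=[S:6]=O`.

The step drawn here, read from left to right, is a cheletropic loss of sulfur dioxide from a 3-sulfolene to a diene.

The starting molecule `C[C@@:4]1(c2ccc(C(F)(F)F)cc2)[CH:8]=[CH:7][CH2:9][S:6]1(=O)=O` has a five-membered ring made up of S6, C4, C8, C7 and C9. S6 carries two oxygens, each drawn with a double bond. C4 bears no hydrogen; its four bonds go to S6, C8, the methyl carbon and the aryl ring, and it is a stereocentre as drawn. C9 is a methylene group between S6 and C7. C8 and C7 each carry one hydrogen and are joined by a carbon-carbon double bond. The products are two molecules, the diene `[CH2:9]=[CH:7]/[CH:8]=[C:4](/C)c1ccc(C(F)(F)F)cc1` and sulfur dioxide `O=[S:6]=O`. C4-S6 breaks and C9-S6 breaks, and S6 leaves with its two oxygens. C4-C8 rises to a double bond, C7-C9 rises to a double bond, and C8-C7 drops to a single bond. In the diene, C4 is a carbon of a double bond and a stereocentre no longer, with the methyl group drawn on the opposite side of that double bond from C7 and the aryl ring on the same side as C7. C9 is the methylene end of the diene.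

Every barrier here is an electronic energy at B3LYP-D3(BJ)/def2-SVP; the geometries are those optimised in the gas phase, and a solvent model enters by single-point energies on them; each barrier stands above the reactant at its lowest located minimum. For this step the calculation gives a barrier of 18.2 kcal/mol in the gas phase and of 18.8 kcal/mol in a conductor-like polarizable continuum model of toluene; the shift with the change of medium is +0.6 kcal/mol. Looking at all 494 counted steps of this class, the shift of the barrier has +0.7 kcal/mol as its median and +0.1 kcal/mol to +1.2 kcal/mol as the span of eight in ten; this step, itself counted, lies within that span. For a further step that belongs to this class, the class's rule gives that step's barrier in the conductor-like model of toluene as the one in the gas phase plus 0.7 kcal/mol; the margin that goes with the estimate is 0.6 kcal/mol, the farthest that the span runs from its median; no error of a continuum model is in that margin, only the spread of the shift; with 0.6 kcal/mol of margin on 0.7 kcal/mol, eight cases of ten share the sign of the shift, while its size runs from +0.1 kcal/mol to +1.2 kcal/mol. Carried out on this step, the rule gives 18.2 kcal/mol plus 0.7 kcal/mol, that is 18.9 kcal/mol; the barrier computed in the conductor-like model of toluene is 18.8 kcal/mol; the gap, 0.1 kcal/mol, lies inside the margin; with nothing added the gap would be 0.6 kcal/mol. With the geometries unchanged, a better level, ωB97M-V/def2-TZVP, gives this step a gas-phase barrier of 32.1 kcal/mol.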